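A: How high is the barrier in this amide?

B: Begin with the drawing.

`[NH:2]([C:3]([CH2:4]C(C)C)=[O:1])[c:5]1c(ccc([cH:6]1)-c1n2ncc(C(=O)c3cccs3)c2ncc1)F`

A: Which part moves?

B: The motion is a turn around the carbon-nitrogen bond in an N-aryl amide. C3 carries O1 and the methylene C4 of a branched alkyl chain, and N2 carries H2 and the ring carbon C5. That benzene ring has a fluorine on the carbon beside C5, on the side away from C6, and the ring carbon next to C6 carries a fused heteroaromatic system with a thiophene ketone. OrbMol v2 (a neural network potential) yielded both energies and geometries.

A: The forecaster saw only the drawing and the motion, and took the start as the usual secondary amide arrangement, with C5 on the oxygen side and H2 pointing away from O1. In that form the ring could stay almost in the amide plane, with the hydrogen on C6 near O1 and H2 near the ortho fluorine, a weak attraction that added stability. At the end the ring lay on the same side as C4, and the forecaster reasoned that crowding forced it out of the amide plane, costing conjugation and both contacts, with only a slightly better dipole arrangement from H2 facing O1. The end was therefore placed somewhat above the start, a little further than for a plain anilide. For the barrier, the forecaster argued that overlap between the nitrogen lone pair and the carbonyl had to break, and that the electron-poor aryl group already competed for that lone pair, weakening the partial double bond relative to an alkyl amide. Losing the fluorine contact along the path was thought to add a little. At the saddle the forecaster pictured a pyramidal nitrogen and an essentially single C3-N2 bond.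

B: Now the calculation. Gas-phase electronic energy is meant, counted from the starting form. The path climbs over a 13.7 kcal/mol barrier. The path was traced from a single initial conformer. On the barrier the forecaster gave 15.5 kcal/mol, which is 1.8 kcal/mol too high.

A: Where does the path finish?

B: The end lies 3.1 kcal/mol above the start. On the end minus the start the forecaster named 3.5 kcal/mol, which is 0.4 kcal/mol too high. The path also carries a return barrier of 10.6 kcal/mol.

A: What happens at the bond itself?

B: C3-N2 is 1.38 Å before the turn, 1.46 Å in the transition structure and 1.38 Å after the turn. On the axis at the saddle point the forecaster offered 1.44 Å, which is 0.02 Å too short. C3-O1 passes from 1.21 Å before the turn to 1.20 Å at the saddle and to 1.21 Å after the turn. Before the turn the angle sum at N2 is 360°, at the transition state about 340°, after the turn 359°.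

A: Which atoms change sides?

B: C5 and H2 trade places: C5 is on the side of O1 before the turn, H2 after the turn. Before the turn the torsion O1-C3-N2-H2 is about -175°, at the saddle point 73°, after the turn about 10°. The torsion angle O1-C3-N2-C5 is about 0° before the turn, -56° at the saddle point and about 180° after the turn. At the saddle point C5 and H2 straddle the carbonyl plane and lean toward O1.

A: Does anything else turn along the way?

B: C4-C3 turns as well on the way. The group joined through N2-C5 turns as well. The tilt about N2-C5, counted from flat, moves from about 5° through about 40° in the transition state to about 50°.

A: What stands behind these energies?

B: The potential imitates ωB97M-V in def2-TZVPD.

A: Is there a second route for this turn?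

B: Only one of the two paths over the top was computed.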